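In `C/[N+:2]([CH2-:9])=[CH:6]\C#N.CC(=O)[C:8](C)=[CH2:1]>>CC(=O)[C@@:8]1(C)[C@H:6](C#N)[N:2](C)[CH2:9][CH2:1]1` two bonds have to be made, C6-C8 and C9-C1, and none has to break. The step drawn here, read from left to right, is a 1,3-dipolar cycloaddition of an azomethine ylide to an alkene.

What is the three-atom partner? It is the azomethine ylide, with N2 standing between C9 and C6. C9 is a methylene end and bears the formal negative charge. N2 bears the formal positive charge and a methyl group. C6 bears one hydrogen and the cyano group. The double bond of this partner, as drawn, runs from the nitrogen to the carbon that holds the cyano group.

What is the two-atom partner? It is an alkene, and its double bond is C8-C1. C1 is a terminal methylene carbon with two hydrogens. C8 has no hydrogen and bears a methyl group and an acetyl group, whose carbonyl stands directly on the alkene.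

Which end meets which? C6 meets C8, so the carbon with the cyano group is joined to the carbon with the methyl and acetyl groups. C9 meets C1, so the two methylene ends are joined. C8-C1 drops to a single bond. The saddle point of this step has the exo shape, with the acetyl carbonyl s-cis to the C8-C1 double bond.

What is new in the product? It has a five-membered ring of C8, C6, N2, C9 and C1. C8 is a quaternary carbon that keeps its methyl and acetyl groups, C6 keeps its hydrogen and cyano group, and both are stereocentres. N2 is an uncharged nitrogen with three single bonds.

Electronic energies in the gas phase, barriers from the complex of the two partners; both levels on geometries from B3LYP-D3(BJ)/def2-SVP. A complex of the two molecules lies 10.4 kcal/mol below them at B3LYP-D3(BJ)/def2-SVP, and the saddle point 7.9 kcal/mol below them: counted from the separated molecules the barrier would be negative, so the barriers here count from the complex. Keep basis-set superposition in mind: with a double-zeta basis, partners that sit close use each other's basis functions, so the complex and the saddle point both come out a few kcal/mol too low relative to the separated molecules.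

Between B3LYP-D3(BJ)/def2-SVP and B3LYP-D3(BJ)/def2-TZVP this step's barrier moves by +1.1 kcal/mol: from 2.5 kcal/mol to 3.6 kcal/mol. For that change the class's median is +1.4 kcal/mol over 308 steps computed alike; eight of ten lie between +0.8 kcal/mol and +1.9 kcal/mol; this step lies inside that span. For a next step of this class computed alike: add the class's median to the barrier at B3LYP-D3(BJ)/def2-SVP and allow for 0.6 kcal/mol: in eight of ten or more of these steps the sum lay that near the barrier at B3LYP-D3(BJ)/def2-TZVP. For this step too the sum came within the allowance: 3.9 kcal/mol, 0.3 kcal/mol from its barrier at B3LYP-D3(BJ)/def2-TZVP; without the median added the miss is 1.1 kcal/mol; this step is one of the 308 steps counted.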